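On the board we have `CC(=O)Oc1cc[c:8]([O:3]/[C:9](C(F)(F)F)=[N:4]/C)cc1>>CC(=O)Oc1cc[c:8]([N:4](C)[C:9](C(F)(F)F)=[O:3])cc1`.

The forecaster pictured one concerted move through a tight cyclic arrangement, with C8 bound to O3 and N4 at once. It reasoned that N4 would attack C8 while the ring would carry partial negative charge. The forecaster expected the trifluoromethyl group on C9 to weaken N4 as a nucleophile and to loosen the hold of O3 on C8, and it judged that these two effects would largely offset. The forecaster thought that the ester group on the ring would give that negative charge small help. It concluded that the cyclic geometry and the loss of aromatic character at C8 should be the main cost, and that this cost should set the height of the barrier.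

For the saddle point, the forecaster reasoned that both bonds to C8 should be long. It argued that the cyclic arrangement would force O3 and N4 close and would leave C8 roughly midway between them. It expected C8-O3 to be the shorter of the two because that bond would start shorter and would be only partly broken. The forecaster concluded that the two bonds would have changed to a like degree, and that the transition state would be central.

Let us now read the drawing once more, slowly, before we look at any number. As drawn, from left to right, this step is a Chapman rearrangement. The ring carries the ester group para to O3, C9 bears the trifluoromethyl group, and N4 bears a methyl group. C8-O3 breaks and C8-N4 forms, while O3-C9 rises to a double bond and C9-N4 drops to a single bond.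

We begin with the optimised reactant, which has C8-O3 at 1.39 Å at the reactant end of the path. At the saddle point we find C8-O3 at 1.81 Å at the transition state; the forecast of 1.92 Å for C8-O3 was 0.11 Å too long, which counts as a hit.

Now we take the new bond from its far end, where the product carries C8-N4 at 1.44 Å at the product end of the path. Back at the saddle point, the calculation places C8-N4 at 1.93 Å at the transition state. The forecast of 2.00 Å for C8-N4 was 0.07 Å too long, which counts as a hit.

Lengths alone leave us short of a description, so we add a second measure. Bond orders are Wiberg bond orders in the IAO basis and charges are IAO charges, at B3LYP-D3(BJ)/def2-SVP. The saddle point carries a C8-N4 bond order of 0.46 at the transition state, next to a C8-O3 bond order of 0.50. Across the unit that joins the two heteroatoms, we write down an O3-C9 bond order of 1.32 and a C9-N4 bond order of 1.58.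

Let us put the charges beside those values, one atom at a time. Oxygen has -0.30 e on O3 at the reactant end of the path, and then -0.39 e on O3 at the transition state. Nitrogen has -0.30 e on N4 at the reactant end of the path, and then -0.23 e on N4 at the transition state.

How far along is the saddle point? C8-N4 stands at 46% of its change in bond order, and C8-O3 stands at 49% of its change in bond order. The two forming and breaking bonds have made 47% of their change in bond order on average. At the transition state, C8-O3 and C8-N4 are about equally far along. The blind forecast that the transition state would be central holds: the transition state is central. The path runs in one stage.

That leaves us the energies of the step. The level is ωB97M-V/def2-TZVP//B3LYP-D3(BJ)/def2-SVP in the gas phase and the energies are given in free energy (harmonic, 1 atm), unless something else is named; a barrier is counted from the reactant at its lowest located minimum. Between the two ends, the calculation finds a -20.6 kcal/mol reaction energy in free energy (harmonic, 1 atm) between the separate, relaxed molecules of the two sides at ωB97M-V/def2-TZVP//B3LYP-D3(BJ)/def2-SVP in the gas phase.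

Last on our board comes the climb to the saddle point: keeping the structures of the saddle point and of the minima on both sides as B3LYP-D3(BJ)/def2-SVP gave them, the barrier in free energy (harmonic, 1 atm) above the reactant at its lowest located minimum in the gas phase is 43.4 kcal/mol at B3LYP-D3(BJ)/def2-SVP, 41.5 kcal/mol at B3LYP-D3(BJ)/def2-TZVP, 47.4 kcal/mol at M06-2X/def2-TZVP, 41.7 kcal/mol at PBE0-D3(BJ)/def2-TZVP and 43.3 kcal/mol at ωB97M-V/def2-TZVP. The blind forecast of 37.0 kcal/mol for the barrier in free energy (harmonic, 1 atm) above the reactant at its lowest located minimum at ωB97M-V/def2-TZVP//B3LYP-D3(BJ)/def2-SVP in the gas phase was 6.3 kcal/mol too low.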